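In `CC(=O)O[C:9]1=[CH:5][CH2:7][N:4]=[N:6][CH2:8]1>>CC(=O)O[C:9]([CH:5]=[CH2:7])=[CH2:8].[N:4]#[N:6]` the bonds to be broken are C7-N4 and C8-N6, and no two atoms that stand apart in the reactant become bonded. The step drawn here, read from left to right, is a retro-Diels-Alder loss of dinitrogen from a 3,6-dihydropyridazine to a diene. The reactant `CC(=O)O[C:9]1=[CH:5][CH2:7][N:4]=[N:6][CH2:8]1` is a six-membered ring, read round as C9, C5, C7, N4, N6 and C8. C9 carries an acetoxy group through its oxygen and has a ring double bond to C5, which bears one hydrogen. C7 and C8 are methylene carbons, each bonded to one atom of the nitrogen-nitrogen double bond N6-N4, and neither N4 nor N6 bears a hydrogen. The ring opens to dinitrogen, `[N:4]#[N:6]`, and the open-chain diene `[CH2:7]=[CH:5][C:9](=[CH2:8])OC(C)=O`. N6-N4 rises to a triple bond, C7-C5 and C9-C8 each rise to a double bond, and C5-C9 drops to a single bond. C9 and C5 are the inner carbons of the diene, and C8 and C7 are its terminal carbons. One level serves throughout, B3LYP-D3(BJ)/def2-SVP, and the energies are electronic; a solvent model enters by single points alone, on the geometries optimised in the gas phase; as its zero a barrier has the reactant at its lowest located minimum. This step's barrier stands at 10.3 kcal/mol in the gas phase and at 11.9 kcal/mol in a conductor-like polarizable continuum model of acetonitrile; the shift with the change of medium is +1.6 kcal/mol. Looking at all 345 counted steps of this class, the shift of the barrier has +1.9 kcal/mol as its median and +0.8 kcal/mol to +2.3 kcal/mol as the span of eight in ten; this step, itself counted, lies within that span. Should a further step of the class come up, the barrier in the conductor-like model of acetonitrile is estimated as the one in the gas phase plus 1.9 kcal/mol, the margin being 1.1 kcal/mol, the span's greatest distance from the median; the margin takes up the spread of the shift: how near a continuum model comes to a real solvent is another matter; with 1.1 kcal/mol of margin on 1.9 kcal/mol, eight cases of ten share the sign of the shift, while its size runs from +0.8 kcal/mol to +2.3 kcal/mol. With this step's own numbers the rule reads 10.3 kcal/mol plus 1.9 kcal/mol, or 12.2 kcal/mol; the barrier computed in the conductor-like model of acetonitrile is 11.9 kcal/mol; the gap, 0.3 kcal/mol, lies inside the margin; the barrier in the gas phase, left as it is, lies 1.6 kcal/mol from the value computed in the conductor-like model of acetonitrile.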